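Groups on the reacting atoms first, straight off the drawing `COC(=O)C[N+:4](=[CH2:2])[O-:6].CO[CH:1]=[CH2:3]>>COC(=O)C[N:4]1[CH2:2][C@@H:1](OC)[CH2:3][O:6]1`. C2 carries only hydrogens and is double-bonded to N4. N4 holds the formal positive charge and a methylene that leads on to the methyl ester. O6 sits on N4 and holds the formal negative charge. On the alkene, C1 bears the methoxy group and C3 carries only hydrogens.

The step drawn here, read from left to right, is a 1,3-dipolar cycloaddition of a nitrone to an alkene.

Two bonds form, C2-C1 and O6-C3, and they close a five-membered ring through N4. C2-N4 drops to a single bond, and so does C1-C3.

How high should the climb be? The forecaster reasoned that an unsubstituted C2 would make the nitrone a small, reactive dipole. The ester group should only slightly lower the nitrone's orbitals. The forecaster thought that the methoxy group on C1 would make C3 the natural partner of C2. The orientation drawn here should then cost some extra barrier. The forecaster argued that trading pi bonds for sigma bonds would pay, above all through the strong carbon-oxygen bond. The step should release energy, with the lost conjugation at the alkene taking a little back.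

Before any energy, the convention: unless the sentence names something else, read every energy as electronic energy at ωB97M-V/def2-TZVP on geometries from B3LYP-D3(BJ)/def2-SVP in the gas phase and every barrier as measured from the separated molecules. The transition state computed for this step is the exo one; the endo one lies lower in energy.

Bare electronic energy comes first, and here the calculation finds a barrier that comes to 17.9 kcal/mol above the separated molecules, in electronic energy at ωB97M-V/def2-TZVP//B3LYP-D3(BJ)/def2-SVP in the gas phase. The blind forecast of 17.0 kcal/mol for the barrier in electronic energy above the separated molecules at ωB97M-V/def2-TZVP//B3LYP-D3(BJ)/def2-SVP in the gas phase lies 0.9 kcal/mol under the calculated value and counts as a hit.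

Zero-point energy is the next kind, with a barrier that comes to 19.5 kcal/mol above the separated molecules, in electronic energy with zero-point energy at ωB97M-V/def2-TZVP//B3LYP-D3(BJ)/def2-SVP in the gas phase. Enthalpy then brings a barrier that comes to 18.6 kcal/mol above the separated molecules, in enthalpy at ωB97M-V/def2-TZVP//B3LYP-D3(BJ)/def2-SVP in the gas phase. At B3LYP-D3(BJ)/def2-SVP in the gas phase, enthalpy in place of electronic energy moves the barrier, counted from the separated molecules, by 0.7 kcal/mol: the two values count as about the same.

Now free energy, where the harmonic treatment brings a barrier that comes to 32.7 kcal/mol above the separated molecules, in free energy (harmonic, 1 atm) at ωB97M-V/def2-TZVP//B3LYP-D3(BJ)/def2-SVP in the gas phase. At B3LYP-D3(BJ)/def2-SVP in the gas phase, free energy (harmonic, 1 atm) in place of electronic energy raises the barrier, counted from the separated molecules, by 14.8 kcal/mol. Treating the low modes after Grimme leaves a barrier that comes to 33.0 kcal/mol above the separated molecules, in free energy (low modes after Grimme, 1 atm) at ωB97M-V/def2-TZVP//B3LYP-D3(BJ)/def2-SVP in the gas phase.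

The standard state of a dissolved species is the reference concentration at which its free energy is quoted, a pressure taking that role for a gas.

Moving to the molar standard state gives a barrier that comes to 30.8 kcal/mol above the separated molecules, in free energy (harmonic, 1 M) at ωB97M-V/def2-TZVP//B3LYP-D3(BJ)/def2-SVP in the gas phase. With the low modes after Grimme, the same standard state gives a barrier that comes to 31.1 kcal/mol above the separated molecules, in free energy (low modes after Grimme, 1 M) at ωB97M-V/def2-TZVP//B3LYP-D3(BJ)/def2-SVP in the gas phase.

Where does the step lead? The path has a reaction energy that comes to -26.0 kcal/mol between the minima at the two ends of the path, in electronic energy at ωB97M-V/def2-TZVP//B3LYP-D3(BJ)/def2-SVP in the gas phase. The same path also carries a reaction energy that comes to -20.3 kcal/mol between the minima at the two ends of the path, in electronic energy at B3LYP-D3(BJ)/def2-SVP in the gas phase. The step as a whole shows a reaction energy that comes to -32.9 kcal/mol between the separate, relaxed molecules of the two sides, in electronic energy at ωB97M-V/def2-TZVP//B3LYP-D3(BJ)/def2-SVP in the gas phase. The blind forecast of -34.0 kcal/mol for the reaction energy in electronic energy between the separate, relaxed molecules of the two sides at ωB97M-V/def2-TZVP//B3LYP-D3(BJ)/def2-SVP in the gas phase lies 1.1 kcal/mol under the calculated value and counts as a hit.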